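`[H]/[N:5]=[C:3](\[NH2:2])[CH2:1][C:6](=C)C`

Both reactants carry an amidine at one side and a disubstituted alkene at the other, joined through the methylene carbon C1. In `[H]/[N:5]=[C:3](\[NH2:2])[CH2:1][C:6](=C)C` the amidine carbon C3 bears the amino nitrogen N2 and the imine nitrogen N5, and C1 links C3 to the alkene carbon C6. As drawn, C6-N2 forms, C1-C6 breaks and C3-N2 breaks, and C1-C3 rises to a double bond. The products are `[CH2:1]=[C:3]=[NH:5]` and `C=[C:6](C)[NH2:2]`. The reacting atoms N2, C3, C1 and C6 form a ring of four atoms at the transition state. The second reactant, `[H]/N=C(/C)[C:6](=C)[CH2:1]/[C:3](=[N:5]/[H])[NH2:2]`, differs only in the group on C6, where a 1-iminoethyl group stands in place of methyl. The varied group therefore sits directly on an atom that gains one bond and gives up another.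

The forecaster reasoned that N2 pushes its lone pair toward C6 and that electron density would collect on the terminal methylene of the alkene fragment. It reasoned that a methyl group would do nothing to absorb that density. The forecaster pictured the 1-iminoethyl group as an acceptor conjugated with the double bond at C6, and mistakenly reasoned that this conjugation should make nitrogen attack easier and should spread the developing charge onto the imine nitrogen; in fact it activates the terminal methylene rather than C6, and cannot delocalise the charge that attack at C6 leaves on that methylene. The forecaster thought that the same conjugation would also stabilise the reactant, but it expected the supposed effect at the transition state to outweigh this. The 1-iminoethyl member was therefore expected to have the lower barrier, by a definite margin.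

A word on conventions comes before any energy: energies are given in electronic energy at B3LYP-D3/TZVP in the gas phase, unless something else is named, and a barrier is counted from the reactant as the data set optimised it on its own. The energies are the RGD1 data set's own, at B3LYP-D3/TZVP; the set assigned each saddle point to its reaction with a trained classifier and reports no path followed from any of them at a DFT level; bond orders and charges are ours, at B3LYP-D3(BJ)/def2-SVP on the data set's geometries. As to which member has which barrier, the blind forecast that the 1-iminoethyl member would have the lower barrier does not hold: the barrier in electronic energy at B3LYP-D3/TZVP in the gas phase (above the reactant as the data set optimised it on its own) for the 1-iminoethyl member, 94.1 kcal/mol, is higher than that for the methyl member, 92.7 kcal/mol. On the size of the gap, the blind forecast of 3.0 kcal/mol for the gap by which the 1-iminoethyl member would lie below the other, both barriers taken in electronic energy at B3LYP-D3/TZVP in the gas phase (above the reactant as the data set optimised it on its own), came out 4.4 kcal/mol too large. Set side by side in the calculation, the barrier in electronic energy at B3LYP-D3/TZVP in the gas phase (above the reactant as the data set optimised it on its own) of the 1-iminoethyl member lies 1.4 kcal/mol above that of the methyl member.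

The two saddle points can then be examined bond by bond, and for this bond orders are Wiberg bond orders in the IAO basis, at B3LYP-D3(BJ)/def2-SVP on the data set's geometries. The varied group stands on C6. The bond to ask about next is C6-N2, set against the other bond at that carbon: at the transition state of the methyl member, C1-C6 is less advanced than C6-N2, and C6-N2 is further along than C1-C6 at the transition state of the 1-iminoethyl member. Set against the amidine bond that N2 gives up, at the transition state of the methyl member, C3-N2 is less advanced than C6-N2, and at the transition state of the 1-iminoethyl member, C3-N2 is less advanced than C6-N2. Regarding position, the transition state is central in both members. For the geometry and the evenness of bond change, the two members are about the same in the C6-N2 distance, the C1-C6 distance, the C3-N2 distance, the mean share of their change in bond order that the three forming and breaking bonds have made and the synchronicity, all at the transition state. For the two product sides, the reaction energy in electronic energy at B3LYP-D3/TZVP in the gas phase (between the molecules of the two sides, each as the data set optimised it on its own) for the methyl member, 34.3 kcal/mol, and that for the 1-iminoethyl member, 34.9 kcal/mol, are about the same.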